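Which bonds form and which change in the step `[CH:2]#[N+:8][CH2-:7].CN(C)C(=O)C[C:9]#[CH:1]>>CN(C)C(=O)C[C:9]1=[CH:1][CH:2]=[N:8][CH2:7]1`, read from the structures alone?

As drawn, from left to right, this step is a 1,3-dipolar cycloaddition of a nitrile ylide to an alkyne.

In the alkyne `[CH:1]#[C:9]CC(=O)N(C)C`, the terminal carbon C1 bears one hydrogen, and the internal carbon C9 bears a methylene group that links it to the carbonyl carbon of a dimethylamide group. In the nitrile ylide `[CH:2]#[N+:8][CH2-:7]`, C2 bears one hydrogen and is joined by a triple bond to the nitrogen N8. N8 carries a formal positive charge. C7, a methylene carbon, carries a formal negative charge. The product `CN(C)C(=O)CC1=CC=NC1` is one neutral molecule, and it contains a five-membered ring of four carbons and one nitrogen.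

Two bonds form. C2-C1 forms between the two carbons that each bear one hydrogen, and C7-C9 forms between the methylene carbon of the ylide and the alkyne carbon that carries the amide side chain. No bond breaks as drawn. C1-C9, a triple bond in the alkyne, is a double bond in the product, and the carbon-nitrogen triple bond of the ylide is also a double bond there. The formal charges on N8 and C7 are gone on the product side.

Everything here is at B3LYP-D3(BJ)/def2-SVP in the gas phase, the geometries and harmonic frequencies too; the class is one in which two molecules become one; a reaction energy here is the product side's energy less the reactant side's, taken between the separate, relaxed molecules of the two sides.

The correction of this step is +6.5 kcal/mol: its reaction energy is -93.7 kcal/mol in electronic energy and -87.2 kcal/mol with zero-point energy.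

The correction is a change in zero-point energy, the energy that every vibration keeps even at absolute zero: two molecules end as one, so free motion has turned into further vibrations, and the product side holds more zero-point energy.

Across all classes, over 22,029 computed steps in which two molecules become one (none larger than 28 non-hydrogen atoms), +4.5 kcal/mol is the median correction, and from +3.4 kcal/mol to +5.6 kcal/mol lie four in five; for a step whose class is not counted, that gives: electronic reaction energy plus 4.5 kcal/mol, margin 1.1 kcal/mol. That margin comes from the classes counted, most of them cycloadditions, and holds less often outside them.

Within the class, over 296 counted steps, the correction has its median at +5.7 kcal/mol; +5.4 kcal/mol to +6.4 kcal/mol holds four of five; this step's own correction lies over that range.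

Knowing the class sharpens the estimate: add 5.7 kcal/mol to the electronic reaction energy of a further step to reach the one with zero-point energy, margin 0.7 kcal/mol (how far that range reaches from its median); neither margin says how accurate a reaction energy is at this level: each measures the spread of the correction.

Here the rule by the count of molecules yields -89.2 kcal/mol and the calculation -87.2 kcal/mol: a gap of 2.0 kcal/mol, outside that rule's margin of 1.1 kcal/mol.

The class's rule, worked likewise: -93.7 kcal/mol plus 5.7 kcal/mol gives -88.0 kcal/mol, 0.8 kcal/mol from the computed -87.2 kcal/mol, outside the class's margin of 0.7 kcal/mol; on this step the class's rule is the closer of the two.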